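Which bonds have to be made and broken in `N#CCC[C:8](CCC#N)=[O+:9][O-:4].C[OH:5]>>C[O:5][C:8](CCC#N)(CCC#N)[O:9][OH:4]`?

As drawn, from left to right, this step is an addition of the O-H bond of a single water or alcohol molecule across a carbonyl oxide, computed in the gas phase. Two bonds are new on the product side, C8-O5 and O4-H5, and one is gone, O5-H5. The left side holds two molecules. One is the carbonyl oxide, in which C8 is double-bonded to O9; O9 carries a formal positive charge, and O4, singly bonded to O9, carries a formal negative charge. Besides O9, C8 bears two identical chains, each made of two methylene groups and ending in a cyano group, and it has no hydrogen on it. The other molecule is methanol, in which O5 holds a methyl group and H5. The right side holds one molecule. In it C8-O9 drops to a single bond, and C8 has four single bonds, to O5, to O9 and to the two chains. O5 links C8 to the methyl group as a methoxy group. H5 passes from O5 to O4, and O4 ends a hydroperoxy group attached to C8 through O9. Neither oxygen of that group carries a formal charge on this side.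

By reaction energy is meant the difference between the separate, relaxed molecules of the two sides; the energies are electronic, in the gas phase; one set of geometries, optimised at B3LYP-D3(BJ)/def2-SVP, serves both levels. For this step the calculation gives a reaction energy of -37.9 kcal/mol at B3LYP/def2-SVP and of -44.8 kcal/mol at B3LYP-D3(BJ)/def2-SVP; that is a shift of -6.9 kcal/mol. In this class, with 95 steps counted, shifts run from -6.9 kcal/mol to -2.8 kcal/mol in eight cases of ten, with a median of -4.5 kcal/mol; this step is among those counted and lies at the lower end of that span. For a further step in this class, the reaction energy at B3LYP-D3(BJ)/def2-SVP is estimated as the one at B3LYP/def2-SVP less 4.5 kcal/mol, allowing 2.4 kcal/mol, that span's farthest reach from its median; what the margin covers is the shift's spread among the counted steps, not the error of either level. For this step the rule yields -37.9 kcal/mol less 4.5 kcal/mol, that is -42.4 kcal/mol; the value computed at B3LYP-D3(BJ)/def2-SVP is -44.8 kcal/mol, 2.4 kcal/mol away, inside the margin.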